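The bonds to be made and broken carry their atom labels in the reaction as drawn: `COC(=O)[C:5](C#N)=[N+:6]=[N-:8].COC[C:4]#[CH:2]>>COC[C:4]1=[CH:2][N:8]=[N:6][C@:5]1(C#N)C(=O)OC`. The step drawn here, read from left to right, is a 1,3-dipolar cycloaddition of a diazo compound to an alkyne. Two bonds have to be made, C5-C4 and N8-C2, and no bond in the drawing is lost outright. The diazo compound `COC(=O)[C:5](C#N)=[N+:6]=[N-:8]` brings a chain of three reacting atoms: C5, N6 and N8. C5 is the carbon of that chain. It carries a cyano group and a methyl ester group, the ester joined through its carbonyl carbon, and it has no hydrogen. N6 is the middle nitrogen, with a formal plus charge, and N8 is the end nitrogen, with a formal minus charge and nothing else attached. The partner `COC[C:4]#[CH:2]` brings a carbon-carbon triple bond. C2 is the open end of that triple bond and carries one hydrogen, while C4 carries a methoxymethyl group. The cyano, ester and methoxymethyl groups are bystanders, and none of their bonds stands among those that change. C5 pairs with C4 and N8 pairs with C2, so the carbon with the methoxymethyl group meets the carbon with the cyano and ester groups. C5-N6 drops to a single bond, and C4-C2 drops to a double bond. At the transition state the ester carbonyl group is s-trans to the C5-N6 double bond, and the reacting atoms form a ring of five atoms. The product `COC[C:4]1=[CH:2][N:8]=[N:6][C@:5]1(C#N)C(=O)OC` has a new five-membered ring of two nitrogens and three carbons. C5 now bears the cyano group, the ester group, N6 and C4, with its configuration drawn, and C2 keeps its hydrogen and is now bonded to N8. Gas phase, electronic energies, barriers from the separated molecules; the geometries come from B3LYP-D3(BJ)/def2-SVP. +3.6 kcal/mol: by so much this step's barrier moves from B3LYP-D3(BJ)/def2-SVP, 14.5 kcal/mol, to B3LYP-D3(BJ)/def2-TZVP, 18.1 kcal/mol. Its class, 226 steps computed alike, has a median of +2.8 kcal/mol for that change, with eight of ten from +1.8 kcal/mol to +4.6 kcal/mol: this step lies inside that span. What to allow for on a next step of this class computed alike: 1.8 kcal/mol around the barrier at B3LYP-D3(BJ)/def2-SVP with the class's median added, as in eight of ten or more of these steps. Tried on this step: 17.3 kcal/mol expected, 18.1 kcal/mol found at B3LYP-D3(BJ)/def2-TZVP: off by 0.8 kcal/mol, inside the allowance.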